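Let us start with the drawing, and I want you to read it slowly: `C[C:5]#[N+:3][O-:4].O=[N+]([O-])c1ccc([N:7]=[C:6]=O)cc1>>C[c:5]1[n:3][o:4][n:7](-c2ccc([N+](=O)[O-])cc2)[c:6]1=O`. What sits on the reacting atoms? On the left, C5 carries a methyl group and is joined to N3, which carries O4. On the right, C6 carries a doubly bonded oxygen and is joined to N7, and N7 carries a benzene ring with a nitro group on it. Which bonds must form? Read the product: C5-C6 forms and O4-N7 forms. The methyl group stays on C5, the benzene ring stays on N7, and C5, N3, O4, N7 and C6 end up in a five-membered ring, with the oxygen of C6 outside it.

As drawn, from left to right, this step is a 1,3-dipolar cycloaddition of a nitrile oxide to an isocyanate. This way round at the carbon-nitrogen double bond is one of several ways in which these two partners could add: at either double bond of the isocyanate group, and either way round at each; calculation alone does not settle which way such partners take in an experiment.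

What is open, then? How high is the barrier of this step? Which number do you quote when one saddle point can be given in several kinds of energy? And where does the step end?

One convention comes before any number: energies are given in electronic energy at ωB97M-V/def2-TZVP//B3LYP-D3(BJ)/def2-SVP in the gas phase and a barrier is counted from the separated molecules, unless something else is named. The calculation places the saddle point at a 35.3 kcal/mol barrier above the separated molecules, in electronic energy at ωB97M-V/def2-TZVP//B3LYP-D3(BJ)/def2-SVP in the gas phase.

Now take the other terms one at a time. Zero-point energy is the vibrational energy that a molecule keeps even in its lowest state. With that term in, you have a 35.7 kcal/mol barrier above the separated molecules, in electronic energy with zero-point energy at ωB97M-V/def2-TZVP//B3LYP-D3(BJ)/def2-SVP in the gas phase. How does the term behave at the level of the geometries? There, at B3LYP-D3(BJ)/def2-SVP in the gas phase, electronic energy with zero-point energy in place of electronic energy moves the barrier, counted from the separated molecules, by 0.4 kcal/mol: the two values count as about the same.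

What comes next? You now have a 35.1 kcal/mol barrier above the separated molecules, in enthalpy at ωB97M-V/def2-TZVP//B3LYP-D3(BJ)/def2-SVP in the gas phase. At B3LYP-D3(BJ)/def2-SVP in the gas phase, enthalpy in place of electronic energy moves the barrier, counted from the separated molecules, by 0.2 kcal/mol: the two values count as about the same.

What happens when you go on to free energy? The saddle point now stands at a 47.3 kcal/mol barrier above the separated molecules, in free energy (harmonic, 1 atm) at ωB97M-V/def2-TZVP//B3LYP-D3(BJ)/def2-SVP in the gas phase. At B3LYP-D3(BJ)/def2-SVP in the gas phase, free energy (harmonic, 1 atm) in place of electronic energy raises the barrier, counted from the separated molecules, by 12.0 kcal/mol.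

And the low modes? Change how they are handled, and you have a 48.2 kcal/mol barrier above the separated molecules, in free energy (low modes after Grimme, 1 atm) at ωB97M-V/def2-TZVP//B3LYP-D3(BJ)/def2-SVP in the gas phase. At B3LYP-D3(BJ)/def2-SVP in the gas phase, free energy (low modes after Grimme, 1 atm) in place of electronic energy raises the barrier, counted from the separated molecules, by 12.9 kcal/mol.

One choice remains here, the standard state. Move to the other standard state, and the calculation has a 45.4 kcal/mol barrier above the separated molecules, in free energy (harmonic, 1 M) at ωB97M-V/def2-TZVP//B3LYP-D3(BJ)/def2-SVP in the gas phase. The companion value with the other handling of the low modes is a 46.3 kcal/mol barrier above the separated molecules, in free energy (low modes after Grimme, 1 M) at ωB97M-V/def2-TZVP//B3LYP-D3(BJ)/def2-SVP in the gas phase.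

Where does the step lead? The step has a -7.8 kcal/mol reaction energy between the minima at the two ends of the path, in electronic energy at ωB97M-V/def2-TZVP//B3LYP-D3(BJ)/def2-SVP in the gas phase. The geometry method has a -0.9 kcal/mol reaction energy between the minima at the two ends of the path, in electronic energy at B3LYP-D3(BJ)/def2-SVP in the gas phase.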